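How far does the barrier of this step depend on the level of theory?

Let us begin with the ring of atoms in which the bonds change, and for that we need the step as drawn: `Fc1ccc([N:5]=[N+:4]=[N-:2])cc1.C[C:1](CC#N)=[CH2:6]>>C[C@:1]1(CC#N)[N:2]=[N:4][N:5](c2ccc(F)cc2)[CH2:6]1`. At the saddle point the reacting atoms form a ring of five atoms: N2, N4, N5, C6 and C1. Three of them come from the azide chain, and N5 is the nitrogen that carries the fluorinated benzene ring. The other two are the alkene carbons: C6 is the methylene end, and C1 bears the methyl group and the cyanomethyl group. N5-C6 forms and N2-C1 forms, so two new bonds close the ring. N5-N4 drops to a single bond, and C6-C1 drops to a single bond. As drawn, from left to right, this step is a 1,3-dipolar cycloaddition of an azide to an alkene.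

The saddle point and the minima on both sides were optimised at B3LYP-D3(BJ)/def2-SVP in the gas phase. Every other level is a single point on those structures. How high is the barrier at the geometry's own level, and what does each other level give for this saddle point? What becomes of the reaction energy from level to level?

Unless the sentence names something else, read every energy as electronic energy at B3LYP-D3(BJ)/def2-SVP in the gas phase and every barrier as measured from the separated molecules. The geometry's own level yields a barrier that comes to 12.7 kcal/mol in electronic energy above the separated molecules at B3LYP-D3(BJ)/def2-SVP in the gas phase. For the whole step, the calculation arrives at a reaction energy of -29.3 kcal/mol in electronic energy between the separate, relaxed molecules of the two sides at B3LYP-D3(BJ)/def2-SVP in the gas phase.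

Now hold the functional and change the basis set. This single point has a barrier that comes to 16.8 kcal/mol in electronic energy above the separated molecules at B3LYP-D3(BJ)/def2-TZVP//B3LYP-D3(BJ)/def2-SVP in the gas phase. Beside it stands a reaction energy of -22.6 kcal/mol in electronic energy between the separate, relaxed molecules of the two sides at B3LYP-D3(BJ)/def2-TZVP//B3LYP-D3(BJ)/def2-SVP in the gas phase. From B3LYP-D3(BJ)/def2-SVP to B3LYP-D3(BJ)/def2-TZVP//B3LYP-D3(BJ)/def2-SVP the barrier, counted from the separated molecules, rises by 4.1 kcal/mol; both barriers are in electronic energy in the gas phase.

One more single point comes next. Here the saddle point comes out with a barrier that comes to 20.1 kcal/mol in electronic energy above the separated molecules at B3LYP/6-31G(d)//B3LYP-D3(BJ)/def2-SVP in the gas phase. The two sides of the step are separated by a reaction energy of -23.5 kcal/mol in electronic energy between the separate, relaxed molecules of the two sides at B3LYP/6-31G(d)//B3LYP-D3(BJ)/def2-SVP in the gas phase. From B3LYP-D3(BJ)/def2-SVP to B3LYP/6-31G(d)//B3LYP-D3(BJ)/def2-SVP the barrier, counted from the separated molecules, rises by 7.4 kcal/mol; both barriers are in electronic energy in the gas phase.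

Now a change of functional, with the basis set kept. The calculation now has a barrier that comes to 17.2 kcal/mol in electronic energy above the separated molecules at ωB97X-D/def2-SVP//B3LYP-D3(BJ)/def2-SVP in the gas phase. Its counterpart for the whole step is a reaction energy of -36.1 kcal/mol in electronic energy between the separate, relaxed molecules of the two sides at ωB97X-D/def2-SVP//B3LYP-D3(BJ)/def2-SVP in the gas phase. From B3LYP-D3(BJ)/def2-SVP to ωB97X-D/def2-SVP//B3LYP-D3(BJ)/def2-SVP the barrier, counted from the separated molecules, rises by 4.5 kcal/mol; both barriers are in electronic energy in the gas phase.

One single point remains, with another functional and the basis set met above. This single point delivers a barrier that comes to 18.9 kcal/mol in electronic energy above the separated molecules at ωB97M-V/def2-TZVP//B3LYP-D3(BJ)/def2-SVP in the gas phase. With it comes a reaction energy of -31.9 kcal/mol in electronic energy between the separate, relaxed molecules of the two sides at ωB97M-V/def2-TZVP//B3LYP-D3(BJ)/def2-SVP in the gas phase. From B3LYP-D3(BJ)/def2-SVP to ωB97M-V/def2-TZVP//B3LYP-D3(BJ)/def2-SVP the barrier, counted from the separated molecules, rises by 6.2 kcal/mol; both barriers are in electronic energy in the gas phase.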